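`[CH:7]#[N+:8][CH2-:4].C[C:6](C)=[CH:3]C#N`

Two bonds have to be made, C7-C6 and C4-C3, and none has to be broken in `[CH:7]#[N+:8][CH2-:4].C[C:6](C)=[CH:3]C#N>>C[C:6]1(C)[CH:7]=[N:8][CH2:4][C@@H:3]1C#N`. As drawn, from left to right, this step is a 1,3-dipolar cycloaddition of a nitrile ylide to an alkene. The nitrile ylide is a three-atom chain: C7 carries one hydrogen and a triple bond to N8, which bears the formal positive charge, and C4 is a methylene end with the formal negative charge. The alkene is a nitrile with a double bond between C6 and C3; C6 bears two methyl groups, and C3 bears one hydrogen and the cyano group. C6-C3 drops to a single bond. New in the product is a five-membered ring carrying a carbon-nitrogen double bond, with C6 now quaternary and C3 a stereocentre. Geometries from B3LYP-D3(BJ)/def2-SVP; on them electronic energies in the gas phase, barriers from the separated molecules. Between B3LYP-D3(BJ)/def2-SVP and B3LYP-D3(BJ)/def2-TZVP this step's barrier moves by +1.9 kcal/mol: from 3.1 kcal/mol to 5.0 kcal/mol. That move has a median of +1.8 kcal/mol in its class (105 steps computed alike) and runs from +1.4 kcal/mol to +2.2 kcal/mol in eight of ten: this step lies inside that span. What carries over to a next step computed alike is the barrier at B3LYP-D3(BJ)/def2-SVP plus the class's median, with an allowance of 0.4 kcal/mol, as an estimate of the barrier at B3LYP-D3(BJ)/def2-TZVP: of the steps counted, eight of ten or more bear that out. Taken as it is, this step's barrier at B3LYP-D3(BJ)/def2-SVP misses the one at B3LYP-D3(BJ)/def2-TZVP by 1.9 kcal/mol; the class's median added gives a sum of 4.9 kcal/mol, 0.1 kcal/mol away: within the allowance. This step is itself among the 105 steps counted.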